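Look at `O=[C:8]1NN[C:6](O)=[CH:3][CH2:2]1` and at `O=[C:8]1NN[C:6]1(O)[CH:3]=[CH2:2]`, and ask what a forecaster who has only these two drawings thinks first. The forecaster pictured the carbonyl carbon C8 sliding across the three-carbon unit made of C2, C3 and C6. You can read the bookkeeping off the structures yourself. C2-C8 breaks. C6-C8 forms. C2-C3 rises to a double bond, and C6-C3 drops to a single bond. The six-membered ring of the starting material becomes a four-membered ring, and C6 ends up carrying the hydroxyl group and a vinyl group.

How high would the climb be? The forecaster reasoned that C8 has to bridge across the allyl unit in an awkward arrangement, and it reasoned that this should push the barrier up. It thought that the acyl character of the migrating carbon and the neighbouring heteroatoms would take something off again. Where on the path would the saddle point lie? The forecaster judged the product to be much the poorer structure in energy, so it expected a late transition state. What should that mean for the two distances? The forecaster expected the breaking bond to be well stretched, and it expected the forming bond to be the shorter of the two.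

Now to the calculation, geometry before energy. The reacting atoms C2, C3, C6 and C8 form a ring of four atoms at the saddle point, and the optimised structure has a single imaginary frequency of 702i cm-1. Start with the new bond, for which the saddle point shows C6-C8 at 2.35 Å at the transition state. The forecast of 2.08 Å for C6-C8 was 0.27 Å too short. And the bond that goes? For it the calculation finds C2-C8 at 2.31 Å. On this second distance, the forecast of 2.20 Å for C2-C8 was 0.11 Å too short, which counts as a hit. You may want the two ends of the path as reference points: C2-C8 at 1.52 Å at the reactant end of the path and C6-C8 at 1.57 Å at the product end of the path.

How far have the bonds come when the molecule stands on the saddle? A word on definitions is needed here: the bond orders are of Wiberg's kind, in the IAO basis and the charges are IAO charges, at B3LYP-D3(BJ)/def2-SVP. With that settled, C6-C8 has covered 31% of the way to its product bond order at the transition state, and C2-C8 has covered 63% of the way to its product bond order. Over the pair, the two forming and breaking bonds have made 47% of their change in bond order on average. As for the place of the saddle point on the path, the blind forecast that the transition state would be late does not hold: the transition state is central.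

The energy remains, and you need the convention for it: the level is ωB97M-V/def2-TZVP//B3LYP-D3(BJ)/def2-SVP in the gas phase and the energies are given in electronic energy, unless something else is named; a barrier is counted from the minimum at the reactant end of the path. Going from one minimum to the other costs a reaction energy of 26.7 kcal/mol in electronic energy between the minima at the two ends of the path at ωB97M-V/def2-TZVP//B3LYP-D3(BJ)/def2-SVP in the gas phase. What stands between them? The computed profile has a barrier of 92.3 kcal/mol in electronic energy above the minimum at the reactant end of the path at ωB97M-V/def2-TZVP//B3LYP-D3(BJ)/def2-SVP in the gas phase. The blind forecast of 54.0 kcal/mol for the barrier in electronic energy above the minimum at the reactant end of the path at ωB97M-V/def2-TZVP//B3LYP-D3(BJ)/def2-SVP in the gas phase was 38.3 kcal/mol too low.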